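`C[N-:3][N+:8]#[C:6]C(F)(F)F.O=C(C(F)(F)F)[CH:7]=[CH2:1]`

What has to be made and what has to be broken, between C6, C1, N3 and C7? Read the reaction as drawn with me: `C[N-:3][N+:8]#[C:6]C(F)(F)F.O=C(C(F)(F)F)[CH:7]=[CH2:1]>>C[N:3]1[N:8]=[C:6](C(F)(F)F)[CH2:1][C@@H:7]1C(=O)C(F)(F)F`. As drawn, from left to right, this step is a 1,3-dipolar cycloaddition of a nitrile imine to an alkene.

Start on the left with the nitrogen molecule. What is it? An open chain: a methyl group, N3, N8, C6 and a trifluoromethyl group. N3 carries the methyl group and a formal negative charge, N8 carries a formal positive charge, and C6-N8 is drawn as a triple bond. C6 holds the trifluoromethyl group and no hydrogen. The partner is a ketone: its carbonyl carbon bears a trifluoromethyl group on one side and a vinyl group on the other. In that vinyl group, C7 is the inner carbon, with one hydrogen and the bond to the carbonyl carbon, and C1 is the methylene end.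

Now you make the two new bonds. C6-C1 forms, joining the carbon with the trifluoromethyl group to the methylene end. N3-C7 forms, joining the nitrogen with the methyl group to the inner vinyl carbon. And what is broken? No atom leaves its partner. C1-C7 drops to a single bond, and C6-N8, triple on the left, is a double bond on the right.

What stands on the right, then? One molecule, a five-membered ring of N3, N8, C6, C1 and C7, with neither formal charge left. C7 is a stereocentre, drawn with one configuration, and it holds the ketone group.

Electronic energies in the gas phase are used throughout; each reaction energy is taken between the separate, relaxed molecules of the two sides; the two levels differ in how the energy is computed, not in the structures: the geometries are those of B3LYP-D3(BJ)/def2-SVP. This step's reaction energy is -58.2 kcal/mol at B3LYP/def2-SVP and -65.9 kcal/mol at B3LYP-D3(BJ)/def2-SVP: a shift of -7.7 kcal/mol. Among the 323 steps counted for this class, the shift has a median of -7.1 kcal/mol, eight of ten from -9.2 kcal/mol to -5.6 kcal/mol; this step, one of those counted, lies inside that span. Given a further step of the class, its reaction energy at B3LYP/def2-SVP less 7.1 kcal/mol stands for the one at B3LYP-D3(BJ)/def2-SVP, usually to within 2.1 kcal/mol, as far as that span reaches from the median; that margin is on the change of level alone. This step by the rule: -58.2 kcal/mol less 7.1 kcal/mol comes to -65.3 kcal/mol, against -65.9 kcal/mol at B3LYP-D3(BJ)/def2-SVP; the difference, 0.6 kcal/mol, is inside the margin.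

How often such an estimate holds was counted on some computed cases of the class; for further cases it may hold less often.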